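`C[O:5][C@:6]1(CC2CCC2)[N:4]=[N:3]1`

C6-N4 and C6-N3 are the bonds at issue in `C[O:5][C@:6]1(CC2CCC2)[N:4]=[N:3]1>>C[O:5][C:6]CC1CCC1.[N:4]#[N:3]`. The step drawn here, read from left to right, is a loss of dinitrogen from a diazirine to a carbene.

What has to be broken, and what has to be made? Both of these bonds break, and both belong to C6. Two bonds break in all, and no bond forms between atoms that are apart on the left of the arrow.

What is the reactant? It is a three-membered ring of one carbon, C6, and two nitrogens, N3 and N4. The two nitrogens are joined to each other by a double bond, drawn inside the ring, and each has C6 as its other neighbour. Neither nitrogen bears any further group.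

What sits at the reacting carbon beyond the ring? C6 has four bonds as drawn: one to N3, one to N4, one to O5 and one to a methylene carbon. O5 is the oxygen of a methoxy group, and it bears a methyl group as its second neighbour. The methylene carbon links C6 to a cyclobutane ring, a four-membered ring of carbons that has no labelled atom. C6 itself bears no hydrogen.

Does anything else change as drawn? The methyl group, the methylene carbon and the cyclobutane ring appear in the same form on both sides of the arrow, and no hydrogen moves.

What is new on the right? The three-membered ring is gone, and two species stand there. N3 and N4 form dinitrogen, `N#N`, with a triple bond between them and nothing else on either atom. C6, in `C[O:5][C:6]CC1CCC1`, now has two neighbours, O5 and the methylene carbon.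

Counted from the reactant at its lowest located minimum; in this class one molecule passes through the saddle point; all at B3LYP-D3(BJ)/def2-SVP in the gas phase, the geometries and harmonic frequencies too. Added here is the change in zero-point energy, the energy that a molecule's vibrations keep even at absolute zero. In electronic energy 27.9 kcal/mol, with zero-point energy 26.0 kcal/mol: this reaction's correction comes to -1.9 kcal/mol. Over 53 counted reactions of the class: a median of -2.0 kcal/mol, -2.4 kcal/mol to -1.7 kcal/mol for four in five. For a further reaction of the class: its electronic barrier less 2.0 kcal/mol, margin 0.4 kcal/mol: enough in at least four of five counted reactions. 27.9 kcal/mol less 2.0 kcal/mol leaves 25.9 kcal/mol; computed: 26.0 kcal/mol; the gap, 0.1 kcal/mol, lies inside the margin.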